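In `C[O:5][CH2:2][C@@H:7]1C[O:9]1>>C[O:5][CH:7]1C[O:9][CH2:2]1`, the bonds to be made are C7-O5 and C2-O9, and the bonds to be broken are C7-O9 and C2-O5. The class of this step gathers steps that start from one molecule, drawn from two public data sets and recomputed alike, in each of which, as here, two carbon-oxygen bonds form and two carbon-oxygen bonds break. Membership goes by the changing bonds and by which of them share an atom, not by what else the molecule bears; the largest member has 9 non-hydrogen atoms.

The reactant, `C[O:5][CH2:2][C@@H:7]1C[O:9]1`, is an epoxide: a three-membered ring of C7, O9 and an unlabelled methylene carbon. C7 is drawn with a defined configuration and bears one hydrogen, and it carries the side chain through C2. C2 is a methylene carbon outside the ring, bonded to O5, and O5 bears a methyl group, so the side chain is a methoxymethyl group. O9 has the two ring carbons as its neighbours, while O5 has C2 and the methyl carbon. The reacting atoms form the connected chain O5, C2, C7, O9. The product, `C[O:5][CH:7]1C[O:9][CH2:2]1`, is an oxetane: the new ring has four members, C7, O9, C2 and the unlabelled methylene carbon. In it C7 bears the methoxy group through O5 and has one hydrogen and no configuration marked, and C2 is a ring methylene carbon between C7 and O9.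

Gas phase, electronic energies, barriers from the minimum at the reactant end of the path; the geometries come from B3LYP-D3(BJ)/def2-SVP. +4.1 kcal/mol: by so much this step's barrier moves from B3LYP-D3(BJ)/def2-SVP, 77.2 kcal/mol, to ωB97M-V/def2-TZVP, 81.3 kcal/mol. Of its class 127 steps are computed alike: for them that move has a median of +3.4 kcal/mol, and eight of ten lie between +0.9 kcal/mol and +5.3 kcal/mol: this step lies inside that span. What carries over to a next step computed alike is the barrier at B3LYP-D3(BJ)/def2-SVP plus the class's median, with an allowance of 2.5 kcal/mol, as an estimate of the barrier at ωB97M-V/def2-TZVP: in the class itself that held for eight of ten or more of the steps. 4.1 kcal/mol is this step's miss with nothing added, 0.7 kcal/mol its miss with the median added (77.2 kcal/mol gives 80.6 kcal/mol, against 81.3 kcal/mol at ωB97M-V/def2-TZVP); the second is within the allowance. This step is one of the 127 steps counted.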